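In `F[C:2]([CH:1]=[CH2:5])=[CH2:6].CN(C)C(=O)C[CH:4]=[O:7]>>CN(C)C(=O)C[C@@H:4]1[CH2:5][CH:1]=[C:2](F)[CH2:6][O:7]1` the diene `[CH2:5]=[CH:1][C:2](=[CH2:6])F` carries fluorine on C2, with C5 and C6 as its two methylene ends. The aldehyde `CN(C)C(=O)C[CH:4]=[O:7]` has its carbonyl carbon C4 joined to a methylene, and that methylene bears the dimethylcarbamoyl group. The second member, `F[C:2]([CH:1]=[CH2:5])=[CH2:6].Brc1ccc(C[CH:4]=[O:7])cc1>>F[C:2]1=[CH:1][CH2:5][C@H:4](Cc2ccc(Br)cc2)[O:7][CH2:6]1`, starts from the same diene, and its aldehyde `[O:7]=[CH:4]Cc1ccc(Br)cc1` has a 4-bromophenyl group on that methylene. The changed group sits one atom away from C4: it is attached to the neighbour of a reacting atom, and it stands on no atom that gains or loses a bond. As drawn, two bonds form, C5-C4 and C6-O7. C4-O7 drops to a single bond, C5-C1 and C2-C6 each drop to a single bond, and C1-C2 rises to a double bond. The product of each member is a six-membered ring holding one oxygen, with fluorine on C2.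

From these structures the forecaster reasoned that neither group would be conjugated with the carbonyl, and it judged that each would act through induction and through space. It thought the amide's inductive pull would make C4 more electron-poor than the aryl group would. That should help C5 reach C4 and should lower the barrier; here the forecaster took C5 for the nucleophilic end, probably mistakenly, since π donation from the fluorine favours C6. The amide dipole might also stabilize the free aldehyde through an internal contact, and the aryl group might offer a contact of its own in the transition state; either should trim the margin. The forecaster expected the dimethylcarbamoyl member to have the lower barrier, and it guessed a figure for the gap.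

Unless something else is named, barriers are counted from the separated molecules and given in electronic energy, in the gas phase, at ωB97M-V/def2-TZVP//B3LYP-D3(BJ)/def2-SVP. The blind forecast that the dimethylcarbamoyl member would have the lower barrier holds: the barrier in electronic energy above the separated molecules at ωB97M-V/def2-TZVP//B3LYP-D3(BJ)/def2-SVP in the gas phase for the 4-bromophenyl member, 27.8 kcal/mol, is higher than that for the dimethylcarbamoyl member, 26.5 kcal/mol. As for the size of the gap, the blind forecast of 1.5 kcal/mol for the gap by which the dimethylcarbamoyl member would lie below the other, both barriers taken in electronic energy above the separated molecules at ωB97M-V/def2-TZVP//B3LYP-D3(BJ)/def2-SVP in the gas phase, came out 0.2 kcal/mol too large, which counts as a hit. Read from one member to the other, the barrier in electronic energy above the separated molecules at ωB97M-V/def2-TZVP//B3LYP-D3(BJ)/def2-SVP in the gas phase of the 4-bromophenyl member lies 1.3 kcal/mol above that of the dimethylcarbamoyl member.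

Now the transition states. In the dimethylcarbamoyl member the reacting atoms form a ring of six atoms, exo, and the 4-bromophenyl member has a ring of six atoms, exo as well. At C4 the bond to ask about is C5-C4, and then C6-O7 at the other end of the ring. The bond orders are of Wiberg's kind, in the IAO basis, at B3LYP-D3(BJ)/def2-SVP. The two members are about the same in the C5-C4 distance, the C6-O7 distance, the share of its change in bond order that C5-C4 has made and the share of its change in bond order that C6-O7 has made, all at the transition state. Along the path, the transition state is central in both members. Where the step ends, the reaction energy in electronic energy between the separate, relaxed molecules of the two sides at ωB97M-V/def2-TZVP//B3LYP-D3(BJ)/def2-SVP in the gas phase for the dimethylcarbamoyl member, -26.8 kcal/mol, and that for the 4-bromophenyl member, -27.7 kcal/mol, are about the same. A final comparison returns to the barriers: the barrier in electronic energy above the separated molecules at B3LYP-D3(BJ)/def2-SVP in the gas phase for the dimethylcarbamoyl member, 19.8 kcal/mol, is lower than that for the 4-bromophenyl member, 21.6 kcal/mol.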